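`CC[c:9]1o[cH:3][cH:1][cH:7]1.N#C/[CH:5]=[CH:6]/Cl>>CC[C@:9]12O[C@H:3]([CH:1]=[CH:7]1)[C@@H:6](Cl)[C@@H:5]2C#N`

`Br[c:9]1o[cH:3][cH:1][cH:7]1.N#C/[CH:5]=[CH:6]/Cl>>N#C[C@H:5]1[C@:9]2(Br)O[C@@H:3]([CH:1]=[CH:7]2)[C@@H:6]1Cl`

Read from left to right, both reactions drawn here are of one class: each is a Diels-Alder reaction.

In the ethyl member and the bromo member alike, a substituted furan meets one alkene, whose C5 carries a cyano group and whose C6 carries a chlorine atom, the two standing trans across the C5-C6 double bond. The furan ring runs from C9 through C7, C1 and C3 and closes through the ring oxygen. Two bonds form in each reaction, C9-C5 and C3-C6, and no bond breaks. C9-C7 and C1-C3 each drop to a single bond, C7-C1 rises to a double bond, and C5-C6 drops to a single bond.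

The one group changed is the substituent on C9: an ethyl group, joined through its methylene carbon, in the ethyl member, and a bromine atom in the bromo member. It stands directly on a reacting atom, one that gains a bond to C5. C3, the other furan carbon that gains a bond, carries hydrogen in both.

Each product is bicyclic. A six-membered carbon ring, C9, C5, C6, C3, C1 and C7, is spanned by the oxygen, which bridges C9 and C3. C9 is now a fully substituted carbon, bonded to its ethyl group or bromine atom, the oxygen, C7 and C5.

The two barriers have one kind of zero: the separated molecules; no lower barrier is named where the two lie within 1.0 kcal/mol; every barrier below is an electronic energy in the gas phase; the energies at both levels rest on the geometries optimised at B3LYP-D3(BJ)/def2-SVP.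

At B3LYP-D3(BJ)/def2-SVP the calculation gives 15.1 kcal/mol for the ethyl member and 16.9 kcal/mol for the bromo member: the two lie 1.8 kcal/mol apart, and the ethyl member has the lower barrier.

At ωB97M-V/def2-TZVP one finds a barrier of 18.0 kcal/mol for the ethyl member and of 20.1 kcal/mol for the bromo member; the ethyl member's is the lower by 2.1 kcal/mol.

The change from B3LYP-D3(BJ)/def2-SVP to ωB97M-V/def2-TZVP moves the ethyl member's barrier by +2.9 kcal/mol and the bromo member's by +3.2 kcal/mol; with its sign, as the bromo member's barrier less the ethyl member's, the gap reads +1.8 kcal/mol and then +2.1 kcal/mol: a move of 0.3 kcal/mol.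

Taking the counted pairs of the class together, 3,504 pairs of 3,747 reactions, a gap moves by 0.4 kcal/mol in the median where a barrier moves by 6.8 kcal/mol (sizes alone), and by 0.8 kcal/mol or less in eight pairs of ten; the order that is called at B3LYP-D3(BJ)/def2-SVP, in 2,050 pairs, stands at ωB97M-V/def2-TZVP in 1,708, is turned round in 3 and is too close to call in 339; this pair is among those counted.

Where a further pair of the class comes in, the estimate of the gap at ωB97M-V/def2-TZVP is the gap at B3LYP-D3(BJ)/def2-SVP, to within 0.8 kcal/mol in eight cases of ten; a single barrier is another matter: its median move, 6.8 kcal/mol, is at least twice the gap's, 0.4 kcal/mol; these numbers leave aside how near either level comes to the truth.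

For this pair the gap's move is 0.3 kcal/mol: within the 0.8 kcal/mol of eight in ten; the ethyl member has the lower barrier at B3LYP-D3(BJ)/def2-SVP and at ωB97M-V/def2-TZVP alike: the order holds.

How often such an estimate holds was counted on some computed cases of the class; for further cases it may hold less often.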